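For the step `[N-:4]=[N+:9]=[O:5].CC(C)(C)O[C:8]1=[CH:2]CCC1>>CC(C)(C)O[C@@:8]12CCC[C@@H:2]1[O:5][N:9]=[N:4]2`, how high is the barrier at each level of theory available for this saddle point, and how far does the number differ from level to level?

Two bonds have to be made, O5-C2 and N4-C8, and no bond breaks as drawn. O5-N9 drops to a single bond, and C2-C8 drops to a single bond; N4-N9 is drawn double on both sides. In the three-atom chain N4, N9, O5, the middle atom N9 has a formal positive charge and the end atom N4 a formal negative charge. The alkene carbon C8 carries the tert-butoxy group and belongs to a five-membered carbon ring with C2, which carries one hydrogen. So N4 ends up on the carbon that bears the tert-butoxy group, and O5 on the carbon that bears the hydrogen. In the drawn product a new ring of five atoms, C8, C2, O5, N9 and N4, shares C2-C8 with the carbon ring. The step drawn here, read from left to right, is a 1,3-dipolar cycloaddition of nitrous oxide to an alkene.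

At the saddle point the reacting atoms form a ring of five atoms. This saddle point and the minima on both sides were optimised at B3LYP-D3(BJ)/def2-SVP; each other level named below is a single-point energy on those geometries. For what comes next, unless something else is named, an energy here is an electronic energy at B3LYP-D3(BJ)/def2-SVP in the gas phase and a barrier is counted from the separated molecules. Two questions stay open. What does going to another level do to the barrier of this one saddle point? And what are the barrier and the reaction energy at each level?

With the functional kept and the basis set changed, from B3LYP-D3(BJ)/def2-SVP to B3LYP-D3(BJ)/def2-TZVP//B3LYP-D3(BJ)/def2-SVP the barrier, counted from the separated molecules, rises by 3.7 kcal/mol; both barriers are in electronic energy in the gas phase. With functional and basis set both exchanged, from B3LYP-D3(BJ)/def2-SVP to M06-2X/6-31G(d)//B3LYP-D3(BJ)/def2-SVP the barrier, counted from the separated molecules, rises by 3.0 kcal/mol; both barriers are in electronic energy in the gas phase. With the original basis set back in place under a third functional, from B3LYP-D3(BJ)/def2-SVP to ωB97X-D/def2-SVP//B3LYP-D3(BJ)/def2-SVP the barrier, counted from the separated molecules, rises by 5.3 kcal/mol; both barriers are in electronic energy in the gas phase. With that third functional and the basis set of the first comparison, from B3LYP-D3(BJ)/def2-SVP to ωB97X-D/def2-TZVP//B3LYP-D3(BJ)/def2-SVP the barrier, counted from the separated molecules, rises by 9.5 kcal/mol; both barriers are in electronic energy in the gas phase.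

Now the barriers themselves, in the same order. The starting value for the step is a barrier of 24.3 kcal/mol in electronic energy above the separated molecules at B3LYP-D3(BJ)/def2-SVP in the gas phase. With the changed basis set, the same saddle point has a barrier of 28.0 kcal/mol in electronic energy above the separated molecules at B3LYP-D3(BJ)/def2-TZVP//B3LYP-D3(BJ)/def2-SVP in the gas phase. Next stands a barrier of 27.3 kcal/mol in electronic energy above the separated molecules at M06-2X/6-31G(d)//B3LYP-D3(BJ)/def2-SVP in the gas phase. The third functional brings a barrier of 29.6 kcal/mol in electronic energy above the separated molecules at ωB97X-D/def2-SVP//B3LYP-D3(BJ)/def2-SVP in the gas phase. Its pairing with the other basis set brings a barrier of 33.8 kcal/mol in electronic energy above the separated molecules at ωB97X-D/def2-TZVP//B3LYP-D3(BJ)/def2-SVP in the gas phase.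

The two ends of the path remain, again in the same order. The calculation assigns the step a reaction energy of -10.1 kcal/mol in electronic energy between the separate, relaxed molecules of the two sides at B3LYP-D3(BJ)/def2-SVP in the gas phase. The next two values are a reaction energy of -5.4 kcal/mol in electronic energy between the separate, relaxed molecules of the two sides at B3LYP-D3(BJ)/def2-TZVP//B3LYP-D3(BJ)/def2-SVP in the gas phase and a reaction energy of -20.3 kcal/mol in electronic energy between the separate, relaxed molecules of the two sides at M06-2X/6-31G(d)//B3LYP-D3(BJ)/def2-SVP in the gas phase. The remaining two are a reaction energy of -13.7 kcal/mol in electronic energy between the separate, relaxed molecules of the two sides at ωB97X-D/def2-SVP//B3LYP-D3(BJ)/def2-SVP in the gas phase and a reaction energy of -9.0 kcal/mol in electronic energy between the separate, relaxed molecules of the two sides at ωB97X-D/def2-TZVP//B3LYP-D3(BJ)/def2-SVP in the gas phase.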